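When `COC(=O)[C:9]1=[CH:4]C[CH:6]=[CH:8]1` meets `FC[CH:5]=[O:7]`, which of the four computed paths has the lowest barrier, and what sets their transition states apart?

The starting structures are the same on all four paths. What differs is which end of the one molecule goes to which end of the other, and whether the path carries the name endo or exo. The ring molecule bears the ester group on C9, and its diene ends at C4 and C6, each joined to the ring methylene. The other molecule offers C5 and O7. One way of joining them is drawn as `COC(=O)[C:9]1=[CH:4]C[CH:6]=[CH:8]1.FC[CH:5]=[O:7]>>COC(=O)[C:9]1=[CH:8][C@@H:6]2C[C@H:4]1[C@@H:5](CF)[O:7]2`. Here C4-C5 and C6-O7 form: this is the meta pair of bonds, shared by the exo meta and the endo meta path. The other way is drawn as `COC(=O)[C:9]1=[CH:4]C[CH:6]=[CH:8]1.FC[CH:5]=[O:7]>>COC(=O)[C:9]1=[CH:8][C@H:6]2C[C@@H:4]1[O:7][C@H:5]2CF`. Here C6-C5 and C4-O7 form: this is the para pair, shared by the exo para and the endo para path. In the same step, on each path, C9-C8 rises to a double bond, C4-C9 and C8-C6 drop to a single bond, and C5-O7 drops to a single bond. The reacting atoms form a ring of six atoms at each transition state.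

Three questions are open. How far have the new bonds come at each transition state? How high is each barrier? Which pair of bonds, and which of endo and exo, goes with the lowest one?

Taking the paths in turn, the optimised structures show 1.93 Å for C4-C5 and 2.15 Å for C6-O7 at the transition state of the exo meta path, and then 2.00 Å for C6-C5 and 2.02 Å for C4-O7 at the transition state of the endo para path. The remaining two have 2.00 Å for C6-C5 and 2.05 Å for C4-O7 at the transition state of the exo para path, and 1.96 Å for C4-C5 and 2.08 Å for C6-O7 at the transition state of the endo meta path. As for the position on the path, the transition state is central in all four paths. For what follows, bond orders are Wiberg bond orders in the IAO basis and charges are IAO charges, at B3LYP-D3(BJ)/def2-SVP. Which bond of the meta pair has come further? C4-C5 is further along than C6-O7 at the transition state of the exo meta path, and at the transition state of the endo meta path, C4-C5 is further along than C6-O7. The ring carbon that bonds to C5 is the atom to compare across the paths: the calculation has C4 with a charge of -0.13 e at the transition state of the exo meta path, beside C6 with a charge of -0.14 e at the transition state of the endo para path. The other two paths show C6 with a charge of -0.14 e at the transition state of the exo para path, beside C4 with a charge of -0.12 e at the transition state of the endo meta path.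

Now the energies, where the level is ωB97M-V/def2-TZVP//B3LYP-D3(BJ)/def2-SVP in the gas phase, the energies are given in electronic energy and a barrier is counted from the separated molecules, unless something else is named. On the height of each barrier, in rising order of the barrier in electronic energy above the separated molecules at ωB97M-V/def2-TZVP//B3LYP-D3(BJ)/def2-SVP in the gas phase: the endo para path, 15.9 kcal/mol; the endo meta path, 17.7 kcal/mol, and the exo para path, 17.7 kcal/mol, about the same; the exo meta path, 19.4 kcal/mol. The four paths span a range of 3.5 kcal/mol between the lowest and the highest value of the barrier in electronic energy above the separated molecules at ωB97M-V/def2-TZVP//B3LYP-D3(BJ)/def2-SVP in the gas phase in the series. Setting the two endo paths side by side, the barrier in electronic energy above the separated molecules at ωB97M-V/def2-TZVP//B3LYP-D3(BJ)/def2-SVP in the gas phase of the endo meta path lies 1.8 kcal/mol above that of the endo para path. In the verdict on this pair, the endo para path is favoured over the endo meta path, of the paths computed. Between the two para paths, the barrier in electronic energy above the separated molecules at ωB97M-V/def2-TZVP//B3LYP-D3(BJ)/def2-SVP in the gas phase of the exo para path lies 1.8 kcal/mol above that of the endo para path. Across both the pair of bonds and the name, the barrier in electronic energy above the separated molecules at ωB97M-V/def2-TZVP//B3LYP-D3(BJ)/def2-SVP in the gas phase of the endo para path lies 3.5 kcal/mol below that of the exo meta path. For the products of the four paths, in rising order of the reaction energy in electronic energy between the separate, relaxed molecules of the two sides at ωB97M-V/def2-TZVP//B3LYP-D3(BJ)/def2-SVP in the gas phase: the endo para path, -15.0 kcal/mol, and the endo meta path, -14.9 kcal/mol, and the exo meta path, -14.8 kcal/mol, and the exo para path, -14.5 kcal/mol, about the same.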